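Start with what the drawing shows. Partner A is `[O-:3][N+:9]#[C:5]Cl`, which bears O3, C5 and N9, and partner B is `[CH2:2]=[CH:7]C(=O)c1ccco1`, which bears C2 and C7. In partner A a chlorine atom sits on C5, and C5 is joined through N9 to the negatively charged O3. In partner B the alkene carbon C7 carries a ketone whose other side is a furan ring, while C2 is a plain methylene end. In the product, `O=C(c1ccco1)[C@H:7]1[CH2:2][O:3][N:9]=[C:5]1Cl`, a new five-membered ring holds all the labelled atoms. To get there, C5-C7 forms and O3-C2 forms. The triple bond C5-N9 drops to a double bond, and the double bond C7-C2 drops to a single bond.

From the structures alone, the forecaster reasoned that the ketone next to the alkene pulls electron density out of the double bond. It reasoned that chlorine makes the other partner compact and reactive, so that the climb should be easier than for unactivated partners. The forecaster thought that the ketone would stabilise whatever character builds up at C7 as the carbon-carbon bond grows. It reasoned that the oxygen end is harder and would lag, so that the carbon-carbon bond should be the shorter and the further developed of the two.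

Now to the geometry of the saddle point, where the reacting atoms form a ring of five atoms and the ketone's carbonyl group is s-cis to the reacting double bond beside it. The optimised structure has 2.33 Å for C5-C7 and 2.27 Å for O3-C2 at the transition state. The guess that the carbon-carbon bond would be the shorter of the two does not hold. For the carbon-carbon contact, the forecast of 2.22 Å for C5-C7 is 0.11 Å shorter than the calculated value and counts as a hit. The forecast of 2.35 Å for O3-C2 is 0.08 Å longer than the calculated value and counts as a hit.

How far has each bond come? A word on definitions: bond orders are Wiberg bond orders in the IAO basis and charges are IAO charges, at B3LYP-D3(BJ)/def2-SVP. In these terms C5-C7 has made 23% of its change in bond order at the transition state, and O3-C2 has made 25% of its change in bond order. On the question of which bond is further, the blind forecast that C5-C7 would be further along than O3-C2 at the transition state does not hold: O3-C2 and C5-C7 are about equally far along at the transition state. As to where the saddle point lies, the saddle point is early, and the path has a single stage.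

What does it cost to get there? For all that comes next, energies are given in electronic energy at ωB97M-V/def2-TZVP//B3LYP-D3(BJ)/def2-SVP in the gas phase, unless something else is named, and a barrier is counted from the separated molecules. The calculation gives a 6.7 kcal/mol barrier in electronic energy above the separated molecules at ωB97M-V/def2-TZVP//B3LYP-D3(BJ)/def2-SVP in the gas phase. Regarding that height, the blind forecast of 12.0 kcal/mol for the barrier in electronic energy above the separated molecules at ωB97M-V/def2-TZVP//B3LYP-D3(BJ)/def2-SVP in the gas phase lies 5.3 kcal/mol over the calculated value. The choice of method matters here: with the saddle point and the minima on both sides kept as optimised at B3LYP-D3(BJ)/def2-SVP, the barrier in electronic energy above the separated molecules in the gas phase comes to 1.8 kcal/mol at B3LYP-D3(BJ)/def2-SVP, 0.2 kcal/mol at B3LYP-D3(BJ)/6-31G(d), 4.4 kcal/mol at B3LYP-D3(BJ)/def2-TZVP, 4.7 kcal/mol at PBE0-D3(BJ)/def2-TZVP and 6.7 kcal/mol at ωB97M-V/def2-TZVP. What does bending each partner into shape cost? Here the 13.4 kcal/mol of electronic energy to distort partner A, the 2.5 kcal/mol of electronic energy to distort partner B and the electronic interaction energy of -14.1 kcal/mol between them add up to the barrier of 1.8 kcal/mol in electronic energy above the separated molecules at B3LYP-D3(BJ)/def2-SVP in the gas phase. The step ends with a reaction energy in electronic energy between the separate, relaxed molecules of the two sides at ωB97M-V/def2-TZVP//B3LYP-D3(BJ)/def2-SVP in the gas phase that comes to -57.7 kcal/mol.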